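A: Take the groups around the reacting atoms in `CC(=O)OC[c:1]1[cH:12][cH:9][c:6]([O:5][CH2:7][CH:2]=[CH2:3])[cH:8][cH:4]1>>CC(=O)OC[C:1]1=[CH:12][C@H:9]([CH2:3][CH:2]=[CH2:7])[C:6](=[O:5])[CH:8]=[CH:4]1`. O5 sits on the ring carbon C6 and carries the allyl chain C7, C2, C3. C9, a ring neighbour of C6, bears a hydrogen. The acetoxymethyl group stands on C1, across the ring from C6.

B: And what must change?

A: C9-C3 forms and O5-C7 breaks. C6-O5 rises to a double bond, C7-C2 rises to a double bond, and C2-C3 drops to a single bond. The step drawn here, read from left to right, is a Claisen-type [3,3]-sigmatropic rearrangement of an allyl vinyl or allyl aryl ether, sulfide or amine.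

B: What would one expect from the structures alone?

A: The forecaster reasoned that trading the ether bond for a carbon-carbon bond and a carbonyl should be favourable in itself. It also reasoned that the benzene ring is given up and not regained, so the dienone should lie above the ether. The same loss was thought to burden the transition state. The acetoxymethyl group was thought to act as a weak acceptor that would raise the barrier a little.

B: Then which barrier do we quote?

A: In the calculation, six atoms form the ring of the saddle point, in a chair. Throughout, energies are given in electronic energy at ωB97M-V/def2-TZVP//B3LYP-D3(BJ)/def2-SVP in the gas phase, unless something else is named, and a barrier is counted from the reactant at its lowest located minimum. The climb comes out as a barrier of 39.8 kcal/mol in electronic energy above the reactant at its lowest located minimum at ωB97M-V/def2-TZVP//B3LYP-D3(BJ)/def2-SVP in the gas phase. The blind forecast of 33.0 kcal/mol for the barrier in electronic energy above the reactant at its lowest located minimum at ωB97M-V/def2-TZVP//B3LYP-D3(BJ)/def2-SVP in the gas phase was 6.8 kcal/mol too low.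

B: And from the other starting point?

A: The path itself has a barrier of 39.0 kcal/mol in electronic energy above the minimum at the reactant end of the path at ωB97M-V/def2-TZVP//B3LYP-D3(BJ)/def2-SVP in the gas phase.

B: What do other levels give on the same geometries?

A: Side by side, the barrier in electronic energy above the reactant at its lowest located minimum in the gas phase, always with the saddle point and the minima on both sides as optimised at B3LYP-D3(BJ)/def2-SVP, comes to 34.1 kcal/mol at B3LYP-D3(BJ)/def2-SVP, 36.3 kcal/mol at B3LYP/6-31G(d), 39.7 kcal/mol at M06-2X/6-311+G(d,p) and 39.8 kcal/mol at ωB97M-V/def2-TZVP.

B: And each shift from the level of the geometries?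

A: Going from B3LYP-D3(BJ)/def2-SVP to B3LYP/6-31G(d)//B3LYP-D3(BJ)/def2-SVP, in electronic energy in the gas phase, raises the barrier, counted from the reactant at its lowest located minimum, by 2.2 kcal/mol. Next, going from B3LYP-D3(BJ)/def2-SVP to M06-2X/6-311+G(d,p)//B3LYP-D3(BJ)/def2-SVP, in electronic energy in the gas phase, raises the barrier, counted from the reactant at its lowest located minimum, by 5.6 kcal/mol.

B: What do continuum solvents do?

A: Going from the gas phase to a conductor-like polarizable continuum model of acetonitrile at B3LYP-D3(BJ)/def2-SVP, in electronic energy, lowers the barrier, counted from the reactant at its lowest located minimum, by 1.6 kcal/mol. Then, going from the gas phase to the SMD (solvation model based on density) continuum model of acetonitrile at B3LYP-D3(BJ)/def2-SVP, in electronic energy, moves the barrier, counted from the reactant at its lowest located minimum, by 0.9 kcal/mol, which counts as about the same. Next, going from the gas phase to a conductor-like polarizable continuum model of toluene at B3LYP-D3(BJ)/def2-SVP, in electronic energy, moves the barrier, counted from the reactant at its lowest located minimum, by 0.9 kcal/mol, which counts as about the same. Finally, going from the gas phase to the SMD (solvation model based on density) continuum model of toluene at B3LYP-D3(BJ)/def2-SVP, in electronic energy, moves the barrier, counted from the reactant at its lowest located minimum, by 0.5 kcal/mol, which counts as about the same.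

B: Where does the step lead?

A: The path shows a 10.0 kcal/mol reaction energy in electronic energy between the minima at the two ends of the path at ωB97M-V/def2-TZVP//B3LYP-D3(BJ)/def2-SVP in the gas phase. It also shows a 12.0 kcal/mol reaction energy in electronic energy between the minima at the two ends of the path at B3LYP-D3(BJ)/def2-SVP in the gas phase. The step carries an 8.8 kcal/mol reaction energy in electronic energy between the separate, relaxed molecules of the two sides at ωB97M-V/def2-TZVP//B3LYP-D3(BJ)/def2-SVP in the gas phase. The blind forecast of 6.0 kcal/mol for the reaction energy in electronic energy between the separate, relaxed molecules of the two sides at ωB97M-V/def2-TZVP//B3LYP-D3(BJ)/def2-SVP in the gas phase was 2.8 kcal/mol too low.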